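`[CH2:1]=[CH:6]CN(C(=O)Nc1ccccc1)c1[c:8]cc(cc1O)C#N`

C6-C8 and C1-C6 are the two bonds to watch in `[CH2:1]=[CH:6]CN(C(=O)Nc1ccccc1)c1[c:8]cc(cc1O)C#N>>c1ccccc1NC(N1C[C@H:6]([c:8]2c1c(cc(C#N)c2)O)[CH2:1])=O`. C6-C8 forms. C1-C6 becomes single. In kind, the step is a five-membered ring closure by an aryl radical onto an allyl group.

What stands on and next to the reacting atoms? C8 is a carbon of the benzene ring, and it carries no hydrogen in the drawing. One neighbour of C8 is the ring carbon that bears the nitrogen. The hydroxy group stands on the next ring carbon beyond that one, and the cyano group stands on the same ring. The nitrogen holds a methylene group joined to C6, and also the carbonyl group of the urea unit with its phenyl group. C6 carries one hydrogen, and C1 is the terminal methylene of the double bond.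

What does the product look like around these atoms? C6 is now a ring member bonded to C8, and C1 is a methylene on C6, drawn as the radical centre.

How close do C6 and C8 come at the transition state? The optimised structure has C6-C8 of length 2.31 Å at the transition state, against C6-C8 measuring 1.52 Å at the path's product end.

What does C1-C6 look like in each of the three structures? The geometries give C1-C6 at 1.32 Å at the start of the path, C1-C6 measuring 1.34 Å at the transition state and C1-C6 measuring 1.48 Å at the path's end.

How high is the climb to this transition state? The origin of energies and geometries is a neural network potential, OrbMol v2. As for the energies, the zero is the starting minimum, with gas-phase electronic energy. The ring closure faces a 2.9 kcal/mol barrier. The path began from a single starting conformer.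

And where does the step come out? The calculation places it at a reaction energy of -37.6 kcal/mol between the minima at either end. The potential aims to copy ωB97M-V/def2-TZVPD.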